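`Cc1cc(-c2ccccc2Cl)c[n:7][c:4]1[N:1]=[N+:3]=[N-:9]`

In the pyridine ring of the starting azide, C4 carries the azide chain through N1 and stands next to the ring nitrogen N7. The other ring neighbour of C4 bears the methyl group, and the chlorophenyl group sits on the ring carbon para to C4. The step as drawn is `Cc1cc(-c2ccccc2Cl)c[n:7][c:4]1[N:1]=[N+:3]=[N-:9]>>Cc1cc(-c2ccccc2Cl)c[n:7]2[c:4]1[n:1][n:3][n:9]2`. The step drawn here, read from left to right, is an azide-tetrazole ring closure. The drawing has one new bond, N7-N9, joining the end of the chain to the ring nitrogen. The product carries a five-membered ring of four nitrogens and one carbon, fused to the pyridine ring.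

From these structures, the forecaster reasoned that the lone pair of N7 adds into the terminal end of the azide. It reasoned that the chain would have to swing N9 toward N7 and bend, at some cost in energy. The forecaster judged that N7 would be a weak nucleophile in an electron-poor ring. The methyl group was expected to leave the closing geometry free and to enrich the ring a little, and the chlorophenyl group was expected to act as a spectator. For the overall energy, the forecaster expected the product to gain an aromatic bicyclic system. It also expected the product to pay for giving up the stable linear azide and for tying the lone pair of N7 into a bond. The forecaster concluded that these terms would nearly cancel and that the closed form would lie below the azide.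

Here the level is ωB97M-V/def2-TZVP//B3LYP-D3(BJ)/def2-SVP in the gas phase, energies are told in electronic energy and a barrier is measured from the reactant at its lowest located minimum, save where something else is named. Closure of the ring faces a barrier that comes to 19.5 kcal/mol above the reactant at its lowest located minimum, in electronic energy at ωB97M-V/def2-TZVP//B3LYP-D3(BJ)/def2-SVP in the gas phase. The blind forecast of 22.0 kcal/mol for the barrier in electronic energy above the reactant at its lowest located minimum at ωB97M-V/def2-TZVP//B3LYP-D3(BJ)/def2-SVP in the gas phase proved 2.5 kcal/mol too high.

Turning to the level of theory, one set of structures, the saddle point and the minima on both sides as optimised at B3LYP-D3(BJ)/def2-SVP, gives a barrier in electronic energy above the reactant at its lowest located minimum in the gas phase of 19.9 kcal/mol at B3LYP-D3(BJ)/def2-SVP, 22.0 kcal/mol at M06-2X/6-311+G(d,p), 20.7 kcal/mol at M06-2X/6-31G(d), 23.0 kcal/mol at M06-2X/def2-TZVP and 19.5 kcal/mol at ωB97M-V/def2-TZVP. Against the level that supplied the geometries, from B3LYP-D3(BJ)/def2-SVP to M06-2X/6-31G(d)//B3LYP-D3(BJ)/def2-SVP the barrier, counted from the reactant at its lowest located minimum, moves by 0.8 kcal/mol: the two values count as about the same; both barriers are in electronic energy in the gas phase. Next in the series, from B3LYP-D3(BJ)/def2-SVP to M06-2X/6-311+G(d,p)//B3LYP-D3(BJ)/def2-SVP the barrier, counted from the reactant at its lowest located minimum, rises by 2.1 kcal/mol; both barriers are in electronic energy in the gas phase. For the remaining comparison, from B3LYP-D3(BJ)/def2-SVP to M06-2X/def2-TZVP//B3LYP-D3(BJ)/def2-SVP the barrier, counted from the reactant at its lowest located minimum, rises by 3.1 kcal/mol; both barriers are in electronic energy in the gas phase.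

The path ends with a -5.6 kcal/mol reaction energy between the minima at the two ends of the path, in electronic energy at ωB97M-V/def2-TZVP//B3LYP-D3(BJ)/def2-SVP in the gas phase. The closure shows a -5.6 kcal/mol reaction energy between the reactant and the product, each at its lowest located minimum, in electronic energy at ωB97M-V/def2-TZVP//B3LYP-D3(BJ)/def2-SVP in the gas phase. The geometry level gives a 0.6 kcal/mol reaction energy between the minima at the two ends of the path, in electronic energy at B3LYP-D3(BJ)/def2-SVP in the gas phase. The blind forecast of -3.0 kcal/mol for the reaction energy in electronic energy between the reactant and the product, each at its lowest located minimum at ωB97M-V/def2-TZVP//B3LYP-D3(BJ)/def2-SVP in the gas phase proved 2.6 kcal/mol too high.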